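The forecaster could see the drawn structures, the list of bonds that change, the level and the medium; it could see no number from the calculation. The step runs as `CCC[C:3]1=[CH:6][C@@H:5](C)[S:4](=O)(=O)[CH2:2]1>>CCC[C:3](/[CH:6]=[CH:5]/C)=[CH2:2].O=[S:4]=O`.

The step drawn here, read from left to right, is a cheletropic loss of sulfur dioxide from a 3-sulfolene to a diene.

What do the drawings hold? The reactant is a five-membered ring of S4, C2, C3, C6 and C5. S4 carries two oxygens, C3 carries a propyl group, and C5 carries a methyl group and one hydrogen, while C2 is a plain ring methylene. The one double bond of the ring joins C3 and C6. C5-S4 and C2-S4 both break, and S4 leaves with its two oxygens as sulfur dioxide. In the open chain C3-C2 rises to a double bond, C5-C6 rises to a double bond, and C6-C3 drops to a single bond.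

How hard should that opening be? The forecaster reasoned that the ring would open with heat but not fast. It expected the release of a stable small molecule and the gain of conjugation to provide the driving force. It guessed a figure for the barrier from that reasoning.

What should the two breaking bonds look like? The forecaster argued that C5 would be a secondary carbon and would stabilise partial radical or cationic character better than the unsubstituted C2 could. It expected C5-S4 to be stretched further than C2-S4 for that reason, and it guessed a length for each. The forecaster concluded that both bonds would be strongly stretched at the transition state, and that this would place it central between reactant and product.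

How high is the climb? What follows is free energy (harmonic, 1 atm) at ωB97M-V/def2-TZVP on geometries from B3LYP-D3(BJ)/def2-SVP in the gas phase wherever nothing else is named, with each barrier counted from the reactant at its lowest located minimum. The calculation arrives at a barrier in free energy (harmonic, 1 atm) above the reactant at its lowest located minimum at ωB97M-V/def2-TZVP//B3LYP-D3(BJ)/def2-SVP in the gas phase that comes to 30.5 kcal/mol. The blind forecast of 31.0 kcal/mol for the barrier in free energy (harmonic, 1 atm) above the reactant at its lowest located minimum at ωB97M-V/def2-TZVP//B3LYP-D3(BJ)/def2-SVP in the gas phase was 0.5 kcal/mol too high, which counts as a hit. For the step as a whole the computed figure is a reaction energy of 1.9 kcal/mol in free energy (harmonic, 1 atm) between the separate, relaxed molecules of the two sides at ωB97M-V/def2-TZVP//B3LYP-D3(BJ)/def2-SVP in the gas phase.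

How far do the carbon-sulfur bonds stretch? The ring opens out from C5-S4 measuring 1.86 Å at the reactant end of the path and C2-S4 measuring 1.83 Å. The saddle point has C5-S4 measuring 2.48 Å at the transition state. The forecast of 2.55 Å for C5-S4 was 0.07 Å too long, which counts as a hit. The partner bond there has C2-S4 measuring 2.14 Å. The forecast of 2.35 Å for C2-S4 was 0.21 Å too long.

Next come the bonding and the charges at that same point. Charges are IAO charges and bond orders are Wiberg bond orders in the IAO basis, at B3LYP-D3(BJ)/def2-SVP. The saddle point carries C5-S4 with a bond order of 0.27 at the transition state and C2-S4 with a bond order of 0.45. Along the carbon chain stand C5-C6 with a bond order of 1.41, C3-C2 with a bond order of 1.28 and C6-C3 with a bond order of 1.46.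

Where does the charge sit? The sulfur atom begins with 1.90 e on S4 at the reactant end of the path and reaches 1.50 e on S4 at the transition state. The methyl-bearing carbon shows -0.27 e on C5 at the reactant end of the path and -0.12 e on C5 at the transition state. The ring methylene shows -0.44 e on C2 at the reactant end of the path and -0.37 e on C2 at the transition state.

What is the shape of the path? The path has a single stage. C5-S4 has made 64% of its change in bond order at the transition state, and C2-S4 has made 43% of its change in bond order. At the transition state, C5-S4 is further along than C2-S4. The two breaking bonds have made 53% of their change in bond order on average at the transition state. The blind forecast that the transition state would be central holds: this is a central transition state.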